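`Fc1c(F)c(F)c([C:7]#[N+:3][S-:4])c(F)c1F.FC(F)(F)[C:9]#[CH:8]>>Fc1c(F)c(F)c(-[c:7]2[n:3][s:4][cH:8][c:9]2C(F)(F)F)c(F)c1F`

`C[C:7]#[N+:3][S-:4].FC(F)(F)[C:9]#[CH:8]>>C[c:7]1[n:3][s:4][cH:8][c:9]1C(F)(F)F`

One class holds both reactions shown: taken from left to right as drawn, either one is a 1,3-dipolar cycloaddition of a nitrile sulfide to an alkyne.

The single change between the two structures is the group on C7: a pentafluorophenyl ring in the pentafluorophenyl member, a methyl group in the methyl member. In each member the left-hand side holds two separate molecules. One is the nitrile sulfide, a chain of C7, N3 and S4 with a triple bond C7-N3, a single bond N3-S4, a formal positive charge on N3 and a formal negative charge on S4. The other, the same molecule in both members, is an alkyne with a triple bond C9-C8, a trifluoromethyl group on C9 and a hydrogen on C8. The right-hand side of each member is one molecule with a five-membered ring and no formal charges. The ring runs through C7, N3, S4, C8 and C9 and closes back to C7. Two bonds are new on the right-hand side: C7-C9 and S4-C8. The two triple bonds are gone: C7-N3 and C9-C8 stand in the ring as double bonds. On the left-hand side the changed group sits directly on C7, an atom whose bonds change. On the right-hand side it sits on the same atom, now a ring carbon that bears the new bond C7-C9. In the pentafluorophenyl member the group is attached through one carbon of its own ring, and its five fluorine atoms stand on the other five carbons of that ring.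

Which member has the lower, that is the more negative, reaction energy is said only for differences above 1.0 kcal/mol; the level B3LYP-D3(BJ)/def2-SVP and the gas phase are common to the four reaction energies; structures are not part of the comparison: reactants and products are those of B3LYP-D3(BJ)/def2-SVP, and so are the harmonic frequencies; for both members the reaction energy is taken between the separate, relaxed molecules of the two sides, right-hand side less left-hand side; zero-point correction means adding, for each molecule, the energy that its harmonic vibrations keep at absolute zero.

In electronic energy, -86.2 kcal/mol is computed as the reaction energy of the pentafluorophenyl member, -87.7 kcal/mol as that of the methyl member; the difference comes to 1.5 kcal/mol, and the lower value belongs to the methyl member.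

The reaction energies in the zero-point-corrected energy are -82.3 kcal/mol (the pentafluorophenyl member) and -83.4 kcal/mol (the methyl member); the methyl member's reaction energy is the lower of the two, by 1.1 kcal/mol.

The difference, the methyl member's reaction energy less the pentafluorophenyl member's, is what a formal exchange would cost or give: the methyl member's reaction forwards together with the pentafluorophenyl member's backwards.

The step from electronic energy to the zero-point-corrected energy changes the reaction energy of the pentafluorophenyl member by +3.9 kcal/mol and that of the methyl member by +4.3 kcal/mol; the difference was -1.5 kcal/mol and becomes -1.1 kcal/mol: a change of 0.4 kcal/mol.

For this class the count runs over 363 pairs, which draw on 281 reactions: by size, reaction energies shift by 4.0 kcal/mol in the median and differences change by 0.1 kcal/mol; eight in ten differences change by no more than 0.3 kcal/mol; of 186 pairs with a lower member in electronic energy, that member is still the lower in the zero-point-corrected energy in 178, the other one in none, and the call is too close in 8; this pair is part of that count.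

For one more pair from the class, take the difference as it stands in electronic energy and use that value in the zero-point-corrected energy: eight pairs out of ten stay within 0.3 kcal/mol; the lower member stays the lower in 178 of 186 pairs that can be ranked; single reaction energies are shifted at least twice as much, 4.0 kcal/mol against 0.1 kcal/mol in the median; what is measured is the change of the kind of energy, not the error of the harmonic treatment.

Carried over unchanged, this pair's difference would be off by 0.4 kcal/mol, outside the 0.3 kcal/mol allowed; and the methyl member keeps the lower reaction energy from electronic energy to the zero-point-corrected energy.

How often such an estimate holds was counted on some computed cases of the class; for further cases it may hold less often.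

On the same geometries the more reliable ωB97M-V/def2-TZVP gives electronic reaction energies of -95.2 kcal/mol for the pentafluorophenyl member and -92.8 kcal/mol for the methyl member. By those values the pentafluorophenyl member has the lower reaction energy, the reverse of the order found above. With zero-point energy, by the same corrections as above, they become -91.3 kcal/mol for the pentafluorophenyl member and -88.5 kcal/mol for the methyl member, so there the pentafluorophenyl member has the lower reaction energy, the reverse of the order found above.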